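The forecaster thought first of the five-membered ring that closes in `C=CC[N+:9](=[CH2:3])[O-:1].CS(=O)(=O)[C:8](C)=[CH2:5]>>C=CC[N:9]1[CH2:3][C@:8](C)(S(C)(=O)=O)[CH2:5][O:1]1`. The step drawn here, read from left to right, is a 1,3-dipolar cycloaddition of a nitrone to an alkene. Partner A is `C=CC[N+:9](=[CH2:3])[O-:1]`, which bears O1, C3 and N9, and partner B is `[CH2:5]=[C:8](C)S(C)(=O)=O`, which bears C5 and C8. In the drawing, C3 is a methylene end bonded to N9, N9 carries an allyl group, and C8 bears a methyl group and a methylsulfonyl group. C3-C8 and O1-C5 form, while C3-N9 and C8-C5 drop to a single bond.

The forecaster reasoned that the sulfonyl group on C8 would withdraw electron density and make C5 the electrophilic end of the alkene. It reasoned that O1 would be the nucleophilic end of partner A, and that O1-C5 should be the more advanced bond. The forecaster expected C3-C8 to stay long, since C8 would be on its way to a quaternary carbon. The forecaster pictured O1-C5 as the shorter contact at the transition state, and it pictured C3-C8 as clearly longer. Partner A should be a reactive dipole, since its carbon end bears no carbon substituent. The sulfonyl group should also lower the unoccupied orbital of the alkene and favour bonding. The forecaster argued that the double substitution at C8 would raise the cost of forming C3-C8. The forecaster reasoned that joining two molecules into one would add a further cost in free energy. The forecaster inferred a definite figure for the barrier from this balance. The forecaster judged that the average degree of bond formation would place the transition state in the central region.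

The calculation locates a saddle point with a single imaginary frequency of 381i cm-1. The path runs in one stage. The optimised structure has O1-C5 at 1.98 Å at the transition state, and the forecast of 2.05 Å for O1-C5 came out 0.07 Å too long, which counts as a hit. The same structure also has C3-C8 at 2.19 Å, and the forecast of 2.35 Å for C3-C8 came out 0.16 Å too long. The ring is complete at the far end of the path, with C3-C8 at 1.56 Å at the product end of the path and O1-C5 at 1.43 Å.

How far have the two forming bonds come? By bond order is meant the Wiberg bond order in the IAO basis, by charge the IAO charge, at B3LYP-D3(BJ)/def2-SVP. The saddle point holds O1-C5 with a bond order of 0.45 at the transition state and C3-C8 with a bond order of 0.39. Among the bonds the two partners bring along, it holds C3-N9 with a bond order of 1.38, C8-C5 with a bond order of 1.43 and N9-O1 with a bond order of 1.19. C3-C8 has covered 40% of the way to its product bond order, and O1-C5 has covered 44% of the way to its product bond order. On average the two forming bonds stand at 42% of their change in bond order, and the blind forecast that the transition state would be central holds: the saddle point is central. At the transition state, O1-C5 and C3-C8 are about equally far along, and along the path O1-C5 and C3-C8 change together. Turning to the motion across the saddle point, C3-C8 makes up 60% of the stretching of the two forming bonds in the imaginary mode, and O1-C5 makes up 40% of the stretching of the two forming bonds in the imaginary mode. Charge moves between the molecules as well: partner A has given up 0.09 e of charge at the transition state, and partner B has taken up 0.09 e of charge at the transition state.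

The energies come next. The setting, unless another is named: free energy (harmonic, 1 atm), ωB97M-V/def2-TZVP//B3LYP-D3(BJ)/def2-SVP, the gas phase, with a barrier measured from the separated molecules. The transition state computed for this step is the exo one; the endo one lies lower in energy. Reaching the saddle point takes 15.0 kcal/mol of electronic energy to distort partner A into its transition-state shape at B3LYP-D3(BJ)/def2-SVP in the gas phase. The other molecule needs 13.1 kcal/mol of electronic energy to distort partner B into its transition-state shape at B3LYP-D3(BJ)/def2-SVP in the gas phase. Set against these costs stands an electronic interaction energy of -26.9 kcal/mol between the two distorted partners at the transition state at B3LYP-D3(BJ)/def2-SVP in the gas phase. For the whole step the calculation arrives at a -17.6 kcal/mol reaction energy in free energy (harmonic, 1 atm) between the separate, relaxed molecules of the two sides at ωB97M-V/def2-TZVP//B3LYP-D3(BJ)/def2-SVP in the gas phase. The climb to the saddle point comes out as a barrier of 23.2 kcal/mol in free energy (harmonic, 1 atm) above the separated molecules at ωB97M-V/def2-TZVP//B3LYP-D3(BJ)/def2-SVP in the gas phase. The blind forecast of 21.5 kcal/mol for the barrier in free energy (harmonic, 1 atm) above the separated molecules at ωB97M-V/def2-TZVP//B3LYP-D3(BJ)/def2-SVP in the gas phase came out 1.7 kcal/mol too low, which counts as a hit.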